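`C/[N+:1]([CH2-:6])=[CH:2]/[C:7](C)=O.CC[C:9]#[C:5]C`

One group separates these two reactions: the group on C2, acetyl in one member and methyl in the other. The acetyl member is drawn as `C/[N+:1]([CH2-:6])=[CH:2]/[C:7](C)=O.CC[C:9]#[C:5]C>>CC[C:9]1=[C:5](C)[CH2:6][N:1](C)[C@H:2]1[C:7](C)=O`, and the methyl member as `C/[N+:1]([CH2-:6])=[CH:2]/C.CC[C:9]#[C:5]C>>CC[C:9]1=[C:5](C)[CH2:6][N:1](C)[C@@H:2]1C`. Everything else is shared: the methyl group on N1, and the alkyne `C[C:5]#[C:9]CC`, with its ethyl group on C9 and its methyl group on C5.

Read the drawings before any number. C6, the methylene end, is bonded to N1, and N1 is bonded to C2. Each end of this chain takes one alkyne carbon: C2-C9 forms, C6-C5 forms, and a ring of five atoms closes. The varied group sits directly on a reacting atom, C2, which gains a bond. C6 lies two bonds away from C2, through N1.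

What has to be known? Does the exchange alter the barrier at all, and by how much? Does it touch the bond at its own carbon, the bond at the distant carbon, or both? Is one measure of a bond enough to tell?

The barrier comes first, and a barrier needs a stated convention. The setting, unless another is named: electronic energy, ωB97M-V/def2-TZVP//B3LYP-D3(BJ)/def2-SVP, the gas phase, with a barrier measured from the separated molecules. As computed, from the acetyl member to the methyl member the barrier in electronic energy above the separated molecules at ωB97M-V/def2-TZVP//B3LYP-D3(BJ)/def2-SVP in the gas phase goes down by 4.3 kcal/mol, from 9.2 kcal/mol to 4.9 kcal/mol.

A barrier is one number for a whole step. The saddle points have to be examined one bond at a time.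

Begin at the substituted carbon. How long is C2-C9 at each transition state? C2-C9 at the transition state of the acetyl member, 2.55 Å, is longer than that bond at the transition state of the methyl member, 2.45 Å. A distance alone leaves open how much bonding has developed, and a sceptic asks for a second measure. Bond orders are Wiberg bond orders in the IAO basis, at B3LYP-D3(BJ)/def2-SVP. On that measure, the share of its change in bond order that C2-C9 has made at the transition state of the acetyl member, 20%, and that at the transition state of the methyl member, 22%, are about the same.

Now the distant end, where the drawing shows the same atoms in both members. What is the length of C6-C5? C6-C5 at the transition state of the acetyl member, 2.24 Å, is shorter than that bond at the transition state of the methyl member, 2.47 Å. And its share of the change in bond order? The share of its change in bond order that C6-C5 has made at the transition state of the acetyl member, 30%, is larger than that at the transition state of the methyl member, 22%.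

Next, each member on its own, with its two new bonds side by side. How do the two distances stand in the acetyl member? C6-C5 at the transition state of the acetyl member, 2.24 Å, is shorter than C2-C9, 2.55 Å. And in the methyl member? C2-C9 at the transition state of the methyl member, 2.45 Å, and C6-C5, 2.47 Å, are about the same. In bond order, at the transition state of the methyl member, C6-C5 and C2-C9 are about equally far along.

Where on the path do these saddle points stand? The transition state is early in both members. And where does each step end, once the ring has closed? The reaction energy in electronic energy between the separate, relaxed molecules of the two sides at ωB97M-V/def2-TZVP//B3LYP-D3(BJ)/def2-SVP in the gas phase for the methyl member, -83.2 kcal/mol, is lower than that for the acetyl member, -70.3 kcal/mol.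

Does the C6-C5 distance at the transition state go along with the barrier in this pair?

In this pair the lower barrier in electronic energy above the separated molecules at ωB97M-V/def2-TZVP//B3LYP-D3(BJ)/def2-SVP in the gas phase goes with the longer C6-C5 distance at the transition state.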